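Groups first, in the drawing `C[C:8]1=[CH:6][CH2:9][S:3](=O)(=O)[CH2:7][CH:4]=[C:10]1c1ncco1>>C/[C:8]([CH:6]=[CH2:9])=[C:10](\c1ncco1)[CH:4]=[CH2:7].O=[S:3]=O`: S3 carries two oxygens and sits between two methylene carbons, C7 and C9. On its far side, C9 is bonded to C6, and C7 is bonded to C4; each of these two carbons has one hydrogen. C6 is double-bonded to C8, which bears a methyl group. C4 is double-bonded to C10, which bears an oxazole ring attached through the carbon between its nitrogen and oxygen. C8 and C10 are bonded to each other, closing a seven-membered ring. The ring is unsymmetrical as drawn, with the methyl group on the C9 side and the oxazole ring on the C7 side.

As drawn, from left to right, this step is a cheletropic loss of sulfur dioxide from a 2,7-dihydrothiepine 1,1-dioxide to a hexa-1,3,5-triene whose middle double bond is cis along the chain. In the triene that forms, the chain runs cis through the middle double bond, so the two other groups on that bond, one of them a methyl group, stand cis to each other; whether the bond is labelled E or Z depends only on the priority ranks of its groups.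

The right-hand side holds two molecules, the triene `[CH2:9]=[CH:6]/[C:8](C)=[C:10](\[CH:4]=[CH2:7])c1ncco1` and sulfur dioxide `O=[S:3]=O`. C9-S3 and C7-S3 break in the same step, and S3 leaves with both its oxygens. The six remaining ring carbons form an open chain from C9 to C7. C9-C6 rises to a double bond, and C4-C7 rises to a double bond, which makes C9 and C7 the methylene ends of two vinyl groups. C6-C8 drops to a single bond, C10-C4 drops to a single bond, and C8-C10 rises to a double bond. In the triene, C8 bears the methyl group and the vinyl group of C6 and C9, and C10 bears the oxazole ring and the vinyl group of C4 and C7.

Each barrier stands above the reactant at its lowest located minimum; a solvent model enters by single points alone, on the geometries optimised in the gas phase; barriers are told in electronic energy, at B3LYP-D3(BJ)/def2-SVP. From the gas phase to a conductor-like polarizable continuum model of toluene this step's barrier goes from 22.7 kcal/mol to 23.5 kcal/mol, a shift of +0.8 kcal/mol with the change of medium. Across the 137 steps counted in this class, this change of medium moves the barrier by +0.6 kcal/mol in the median; +0.1 kcal/mol to +0.8 kcal/mol covers eight of ten steps; this step is one of the counted; it lies at the upper edge of that span. Where a further step of this class comes in, add 0.6 kcal/mol to its barrier in the gas phase to estimate the one in the conductor-like model of toluene, in most cases within 0.5 kcal/mol, the span's greatest distance from the median; no error of a continuum model is in that margin, only the spread of the shift; with 0.5 kcal/mol of margin on 0.6 kcal/mol, eight cases of ten share the sign of the shift, while its size runs from +0.1 kcal/mol to +0.8 kcal/mol. Worked through for this step, 22.7 kcal/mol plus 0.6 kcal/mol equals 23.3 kcal/mol, beside 23.5 kcal/mol computed in the conductor-like model of toluene; the gap, 0.2 kcal/mol, lies inside the margin; had nothing been added, 0.8 kcal/mol would lie between the two.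

How often such an estimate holds was counted on some computed cases of the class; for further cases it may hold less often.

On the same geometries the more reliable ωB97M-V/def2-TZVP gives this step a gas-phase barrier of 40.0 kcal/mol.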